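Student: When someone quotes the barrier of this cycloaddition, which number do they mean?

Tutor: Let us start with the drawn structures. The diene `C[C:6](=[CH2:4])[C:2](F)=[CH2:9]` carries a methyl group on C6 and a fluorine on C2, while its two ends, C4 and C9, are plain methylene carbons. The aldehyde `FC(F)(F)[CH:3]=[O:5]` has a trifluoromethyl group on the carbonyl carbon C3, next to O5. In the product `C[C:6]1=[C:2](F)[CH2:9][O:5][C@H:3](C(F)(F)F)[CH2:4]1` two bonds are new. C4-C3 forms and C9-O5 forms. C6-C2 rises to a double bond. C4-C6 drops to a single bond, and so does C2-C9, and so does C3-O5. The reacting atoms form a ring of six atoms at the saddle point, and its shape is endo.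

A forecaster who saw only these structures reasoned as follows. The forecaster thought that the trifluoromethyl group would make the carbonyl carbon strongly electrophilic. It reasoned that the fluorine and the methyl group should push electron density toward the diene ends, so the climb should be eased against that of a plain aldehyde. The forecaster argued that a carbonyl group would still be a reluctant partner, since its double bond was thought to be strong. For the reaction energy, the forecaster reasoned that giving up a carbon-oxygen double bond should release less than an all-carbon cycloaddition would.

Now a convention is needed: what follows is electronic energy at ωB97M-V/def2-TZVP on geometries from B3LYP-D3(BJ)/def2-SVP in the gas phase wherever nothing else is named, with each barrier counted from the separated molecules. For this saddle point the calculation gives a barrier of 18.0 kcal/mol in electronic energy above the separated molecules at ωB97M-V/def2-TZVP//B3LYP-D3(BJ)/def2-SVP in the gas phase. On the height, the blind forecast of 22.0 kcal/mol for the barrier in electronic energy above the separated molecules at ωB97M-V/def2-TZVP//B3LYP-D3(BJ)/def2-SVP in the gas phase lies 4.0 kcal/mol over the calculated value. Across the whole step the same treatment yields a reaction energy of -34.9 kcal/mol in electronic energy between the separate, relaxed molecules of the two sides at ωB97M-V/def2-TZVP//B3LYP-D3(BJ)/def2-SVP in the gas phase. The blind forecast of -27.0 kcal/mol for the reaction energy in electronic energy between the separate, relaxed molecules of the two sides at ωB97M-V/def2-TZVP//B3LYP-D3(BJ)/def2-SVP in the gas phase lies 7.9 kcal/mol over the calculated value.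

Next, the starting point of the count. The two partners can meet in a complex, and from that zero the climb comes out as a barrier of 19.6 kcal/mol in electronic energy above the complex of the two partners at ωB97M-V/def2-TZVP//B3LYP-D3(BJ)/def2-SVP in the gas phase.

Then the level of theory: keeping the structures of the saddle point and of the minima on both sides as B3LYP-D3(BJ)/def2-SVP gave them, the barrier in electronic energy above the separated molecules in the gas phase is 11.3 kcal/mol at B3LYP-D3(BJ)/def2-SVP, 16.8 kcal/mol at ωB97X-D/6-311+G(d,p), 14.6 kcal/mol at ωB97X-D/def2-SVP and 18.0 kcal/mol at ωB97M-V/def2-TZVP. Against the level of the geometries, going from B3LYP-D3(BJ)/def2-SVP to ωB97X-D/def2-SVP//B3LYP-D3(BJ)/def2-SVP, in electronic energy in the gas phase, raises the barrier, counted from the separated molecules, by 3.3 kcal/mol. With the other basis, going from B3LYP-D3(BJ)/def2-SVP to ωB97X-D/6-311+G(d,p)//B3LYP-D3(BJ)/def2-SVP, in electronic energy in the gas phase, raises the barrier, counted from the separated molecules, by 5.6 kcal/mol.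

The medium comes at the end. For toluene, going from the gas phase to the SMD (solvation model based on density) continuum model of toluene at B3LYP-D3(BJ)/def2-SVP, in electronic energy, moves the barrier, counted from the separated molecules, by 0.8 kcal/mol, which counts as about the same. For acetonitrile, going from the gas phase to the SMD (solvation model based on density) continuum model of acetonitrile at B3LYP-D3(BJ)/def2-SVP, in electronic energy, lowers the barrier, counted from the separated molecules, by 1.5 kcal/mol.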